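A: The forecaster saw only this: `Nc1nnc2c(C)c([c:1](c(c2c1C(OC)=O)Sc1ccc(C)cc1)[O-:8])C.[CH3:3][Cl:9]>>O(C(=O)c1c(N)nnc2c1c(Sc1ccc(C)cc1)[c:1]([O:8][CH3:3])c(C)c2C)C.[Cl-:9]`. Its first thought was that O8 would be a weak nucleophile, much weaker than the oxygen of a bare alkoxide.

B: What was that thought built on?

A: The forecaster reasoned that the charge on O8 would spread into the fused ring system. It expected the electron-poor diazine ring with its ester group to draw that charge further away.

B: And what did that imply for the energy?

A: It expected only a moderate driving force from so stabilised an anion. That should push the barrier up, and it expected a value above that of simple phenoxide.

B: What about the geometry of the transition state?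

A: The forecaster judged that a weak nucleophile and a moderate driving force should give a fairly central transition state. It expected comparable relative stretches on O8-C3 and C3-Cl9.

B: Fix the structures before any numbers. What is drawn?

A: What happens here is an SN2 attack on an alkyl halide by an aryloxide. O8 is bonded to C1 and carries the formal negative charge, and C3 is the methyl carbon bonded to Cl9. In the product O8-C3 forms and C3-Cl9 breaks.

B: Then how high is the barrier?

A: The origin of the structures and energies is OrbMol v2 (a neural network potential). Gas-phase electronic energy is meant, measured from the complex of the two partners, if nothing else is said. The calculation arrives at a barrier that comes to 24.0 kcal/mol. The blind forecast of 20.5 kcal/mol for the barrier lies 3.5 kcal/mol under the calculated value. The barrier rests on one starting conformer.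

B: How is charge shared between the partners at the top?

A: GFN2-xTB supplied both the charges and the Wiberg bond orders. In the calculation, the substrate has given up charge at the transition state, and the chloromethane has taken up charge at the saddle point.

B: And the bonds in that structure?

A: The saddle point carries an O8-C3 bond order of 0.48 at the saddle, a C3-Cl9 bond order of 0.37 and a C1-O8 bond order of 1.30.

B: Give me the lengths, the breaking bond to begin with.

A: The reactant side has C3-Cl9 of length 1.80 Å at the reactant end of the path, and the computed saddle point has C3-Cl9 at 2.38 Å in the transition structure. The forecast of 2.18 Å for C3-Cl9 is 0.20 Å shorter than the calculated value.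

B: Now the new bond.

A: The product has O8-C3 at 1.44 Å at the path's product end, and the saddle point has O8-C3 measuring 1.87 Å in the transition state. The guess of 1.96 Å for O8-C3 is 0.09 Å longer than the calculated value. The potential was fitted to ωB97M-V with def2-TZVPD.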